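`F[CH:9](F)[N+:3]#[C-:4]`

Two fluorine atoms and one hydrogen sit on C9, and its fourth neighbour is N3 of the isocyano group, as drawn in `F[CH:9](F)[N+:3]#[C-:4]>>F[CH:9](F)[C:4]#[N:3]`. The step drawn here, read from left to right, is a rearrangement of an isocyanide to a nitrile.

What is the reactant? It is difluoromethyl isocyanide, `F[CH:9](F)[N+:3]#[C-:4]`. Its heavy-atom backbone runs from C9 through N3 to C4, with a single bond between C9 and N3 and a triple bond between N3 and C4. N3 bears a formal positive charge and C4 a formal negative charge, so the molecule as a whole is neutral. C4 stands at the end of the chain and carries no substituent.

Which bonds must change? As drawn, one bond breaks and one forms: C9-N3 breaks, and C9-C4 forms. The difluoromethyl group therefore passes from the nitrogen to the terminal carbon of the same isocyano unit. No second molecule takes part in the step.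

What happens at the other atoms? C9 keeps both fluorine atoms and its hydrogen, and no bond to fluorine or to hydrogen is touched. C4-N3 is drawn as a triple bond on both sides of the arrow, and these two atoms remain neighbours.

What is new in the product? Difluoroacetonitrile, `F[CH:9](F)[C:4]#[N:3]`, holds the new C9-C4 bond. C4 now bears C9 and N3, N3 has become the chain's terminal atom, and the drawing carries no formal charge on either of them.

Gas phase, electronic energies, barriers from the reactant at its lowest located minimum; the geometries come from B3LYP-D3(BJ)/def2-SVP. From B3LYP-D3(BJ)/def2-SVP to ωB97M-V/def2-TZVP this step's barrier goes from 49.2 kcal/mol to 44.2 kcal/mol: by -5.0 kcal/mol. Among the 192 steps of its class computed alike the median move is -5.0 kcal/mol; between -5.7 kcal/mol and -4.8 kcal/mol lie eight of ten: this step lies inside that span. What to allow for on a next step of this class computed alike: 0.7 kcal/mol around the barrier at B3LYP-D3(BJ)/def2-SVP with the class's median added, as in eight of ten or more of these steps. Held against this step: the sum, 44.2 kcal/mol, lies 0.0 kcal/mol from the barrier at ωB97M-V/def2-TZVP, 44.2 kcal/mol: inside the allowance.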